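Let us put the step on the board: `COc1cccc(/[CH:7]=[CH:2]\[O:3][CH2:1][CH:8]=[CH2:6])c1>>COc1cccc([C@@H:7]([CH2:6][CH:8]=[CH2:1])[CH:2]=[O:3])c1`. We start with the groups on the reacting atoms. C7 carries the aromatic ring, with its methoxy group meta to the point of attachment, and C7 is double-bonded to C2. C2 carries O3, and O3 carries C1, a methylene. C1 is joined to C8, and C8 is double-bonded to C6, a methylene end. So the two alkene units are linked through O3.

Reading across the arrow, C7-C6 forms and O3-C1 breaks. C2-O3 rises to a double bond, and C7-C2 drops to a single bond. C1-C8 rises to a double bond, and C8-C6 drops to a single bond. C7 now holds the aromatic ring, the aldehyde carbon C2 and the allyl chain through C6.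

The step drawn here, read from left to right, is a Claisen-type [3,3]-sigmatropic rearrangement of an allyl vinyl or allyl aryl ether, sulfide or amine.

How high is the barrier of this step? Which of several numbers do we mean by that word, and from which point do we count it?

We fix the convention now: what follows is electronic energy at ωB97M-V/def2-TZVP on geometries from B3LYP-D3(BJ)/def2-SVP in the gas phase, with each barrier counted from the reactant at its lowest located minimum, wherever nothing else is named. The step has a barrier of 32.4 kcal/mol above the reactant at its lowest located minimum, in electronic energy at ωB97M-V/def2-TZVP//B3LYP-D3(BJ)/def2-SVP in the gas phase.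

Let us walk along the kinds of energy, beginning with zero-point energy. Here the step shows a barrier of 30.9 kcal/mol above the reactant at its lowest located minimum, in electronic energy with zero-point energy at ωB97M-V/def2-TZVP//B3LYP-D3(BJ)/def2-SVP in the gas phase.

The enthalpy of activation is the enthalpy difference between the transition state and the reactant, which is the electronic difference with zero-point and thermal corrections included. The step carries a barrier of 30.5 kcal/mol above the reactant at its lowest located minimum, in enthalpy at ωB97M-V/def2-TZVP//B3LYP-D3(BJ)/def2-SVP in the gas phase.

Where does free energy place it? The calculation arrives at a barrier of 32.3 kcal/mol above the reactant at its lowest located minimum, in free energy (harmonic, 1 atm) at ωB97M-V/def2-TZVP//B3LYP-D3(BJ)/def2-SVP in the gas phase.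

What of the low modes? The step now stands at a barrier of 31.7 kcal/mol above the reactant at its lowest located minimum, in free energy (low modes after Grimme, 1 atm) at ωB97M-V/def2-TZVP//B3LYP-D3(BJ)/def2-SVP in the gas phase.

And the standard state? For the harmonic route we write a barrier of 32.3 kcal/mol above the reactant at its lowest located minimum, in free energy (harmonic, 1 M) at ωB97M-V/def2-TZVP//B3LYP-D3(BJ)/def2-SVP in the gas phase. For the route with treated low modes we write a barrier of 31.7 kcal/mol above the reactant at its lowest located minimum, in free energy (low modes after Grimme, 1 M) at ωB97M-V/def2-TZVP//B3LYP-D3(BJ)/def2-SVP in the gas phase.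

Now the starting point. Until now each count has begun at the reactant at its lowest located minimum, but the path has a minimum of its own at the reactant end. The count from that point comes to a barrier of 31.0 kcal/mol above the minimum at the reactant end of the path, in electronic energy at ωB97M-V/def2-TZVP//B3LYP-D3(BJ)/def2-SVP in the gas phase.

Where does the step lead?

The step has a reaction energy that comes to -14.4 kcal/mol between the minima at the two ends of the path, in electronic energy at ωB97M-V/def2-TZVP//B3LYP-D3(BJ)/def2-SVP in the gas phase.

The calculation also reports a reaction energy that comes to -11.9 kcal/mol between the minima at the two ends of the path, in electronic energy at B3LYP-D3(BJ)/def2-SVP in the gas phase.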